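`C=C/[CH:5]=[N+:2](/C)[O-:7].C[C:3](C)=[CH:6]OC(F)(F)F`

What sits on the reacting atoms? C5 carries a vinyl group and a hydrogen and is double-bonded to N2, which also bears a methyl group and O7. In the other molecule, C3 carries two methyl groups and is double-bonded to C6, which carries a trifluoromethoxy group. With its labels, the whole step is drawn as `C=C/[CH:5]=[N+:2](/C)[O-:7].C[C:3](C)=[CH:6]OC(F)(F)F>>C=C[C@H:5]1[N:2](C)[O:7][C:3](C)(C)[C@@H:6]1OC(F)(F)F`.

The step drawn here, read from left to right, is a 1,3-dipolar cycloaddition of a nitrone to an alkene.

Which bonds change? C5-C6 and O7-C3 form, and a five-membered ring closes. C5-N2 drops to a single bond. C6-C3 drops to a single bond.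

How high should the barrier be? The forecaster reasoned that the barrier would come from distorting both partners and from any electronic mismatch. It reasoned that bringing O7 onto a carbon that becomes quaternary would cost something. The barrier should then sit above that of a simple pair of nitrone and alkene.

What should the new ring be worth? The forecaster reasoned that trading two pi bonds for two single bonds would release energy. It also reasoned that the trisubstituted alkene and the lost conjugation of the vinyl group would pull that gain back.

What follows is electronic energy at ωB97M-V/def2-TZVP on geometries from B3LYP-D3(BJ)/def2-SVP in the gas phase, with each barrier counted from the separated molecules, wherever nothing else is named.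

The calculation finds a 15.4 kcal/mol barrier at ωB97M-V/def2-TZVP//B3LYP-D3(BJ)/def2-SVP in the gas phase, in electronic energy, above the separated molecules. The blind forecast of 20.0 kcal/mol for the barrier in electronic energy above the separated molecules at ωB97M-V/def2-TZVP//B3LYP-D3(BJ)/def2-SVP in the gas phase proved 4.6 kcal/mol too high.

What does each further term do to this saddle point? Zero-point energy is the vibrational energy that a molecule keeps even in its lowest state. With that term, the climb comes out as a 16.4 kcal/mol barrier at ωB97M-V/def2-TZVP//B3LYP-D3(BJ)/def2-SVP in the gas phase, in electronic energy with zero-point energy, above the separated molecules. Enthalpy brings a 15.8 kcal/mol barrier at ωB97M-V/def2-TZVP//B3LYP-D3(BJ)/def2-SVP in the gas phase, in enthalpy, above the separated molecules. Free energy carries a 30.6 kcal/mol barrier at ωB97M-V/def2-TZVP//B3LYP-D3(BJ)/def2-SVP in the gas phase, in free energy (harmonic, 1 atm), above the separated molecules. Treating the low modes after Grimme yields a 31.0 kcal/mol barrier at ωB97M-V/def2-TZVP//B3LYP-D3(BJ)/def2-SVP in the gas phase, in free energy (low modes after Grimme, 1 atm), above the separated molecules. The other standard state gives a 28.7 kcal/mol barrier at ωB97M-V/def2-TZVP//B3LYP-D3(BJ)/def2-SVP in the gas phase, in free energy (harmonic, 1 M), above the separated molecules. With the low modes after Grimme, it gives a 29.1 kcal/mol barrier at ωB97M-V/def2-TZVP//B3LYP-D3(BJ)/def2-SVP in the gas phase, in free energy (low modes after Grimme, 1 M), above the separated molecules.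

Where does the step lead? The step delivers a -33.6 kcal/mol reaction energy at ωB97M-V/def2-TZVP//B3LYP-D3(BJ)/def2-SVP in the gas phase, in electronic energy, between the separate, relaxed molecules of the two sides. The blind forecast of -24.0 kcal/mol for the reaction energy in electronic energy between the separate, relaxed molecules of the two sides at ωB97M-V/def2-TZVP//B3LYP-D3(BJ)/def2-SVP in the gas phase proved 9.6 kcal/mol too high. The path itself shows a -20.8 kcal/mol reaction energy at ωB97M-V/def2-TZVP//B3LYP-D3(BJ)/def2-SVP in the gas phase, in electronic energy, between the minima at the two ends of the path. The same minima show a -11.2 kcal/mol reaction energy at B3LYP-D3(BJ)/def2-SVP in the gas phase, in electronic energy, between the minima at the two ends of the path.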